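`NC(=O)/[C:6](=[CH:7]\CCC[CH:5]=[CH2:4])[CH:3]=[CH2:2]`

A: The amide group sits on C6. Next to C6 stands C3, which is double-bonded to the methylene end C2. On the other side stands C7, which bears one hydrogen and a chain of three methylene groups. That chain ends at C5, and C5 is double-bonded to the methylene end C4. The step as drawn is `NC(=O)/[C:6](=[CH:7]\CCC[CH:5]=[CH2:4])[CH:3]=[CH2:2]>>NC(=O)[C:6]1=[CH:3][CH2:2][CH2:4][C@@H:5]2CCC[C@@H:7]21`.

B: Which bonds must change between the two sides?

A: Two new bonds appear: C7-C5 forms and C2-C4 forms. In the drawing, C6-C3 rises to a double bond, and C7-C6, C3-C2 and C5-C4 each drop to a single bond. The product as drawn holds a six-membered ring fused to a five-membered ring.

A: As drawn, from left to right, this step is an intramolecular Diels-Alder reaction.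

B: What would one expect from the structures alone?

A: The forecaster reasoned that the short chain would hold C7 and C5 close from the start. It expected C7-C5 to change before C2-C4. It thought both bonds would close in one smooth event with no intermediate and no second barrier. The forecaster judged that the transition state would be central. The forecaster argued that the unactivated alkene should raise the barrier and that the tether should lower it.

B: Then to the calculation. On what footing do its numbers stand?

A: The level is B3LYP-D3(BJ)/def2-SVP in the gas phase, the energies are given in electronic energy and a barrier is counted from the minimum at the reactant end of the path, unless something else is named. The charges are IAO charges and the bond orders are of Wiberg's kind, in the IAO basis.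

B: Which two distances do we watch along the path?

A: C7-C5 and C2-C4. For these two, once 3% of the stretch of the path in which the bonds change lies behind, the electronic energy at B3LYP-D3(BJ)/def2-SVP in the gas phase has come to 8.2 kcal/mol above the minimum at the reactant end of the path; C7-C5 measures 2.67 Å (bond order 0.05), C2-C4 measures 2.73 Å (0.06).

B: Where does the transition state lie?

A: The transition state is reached at 46% of the stretch of the path in which the bonds change. The blind forecast that the transition state would be central does not hold: early or late is judged here by the bond orders: on average the two forming bonds have come 35% of their way at the transition state (early under 40%, late over 60%), which makes it early; the place on the way, in per cent of the stretch, is a second measure.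

B: And how high is it?

A: The calculation gives a 22.2 kcal/mol barrier above the minimum at the reactant end of the path, in electronic energy at ωB97M-V/def2-TZVP//B3LYP-D3(BJ)/def2-SVP in the gas phase. Beside it stands a 17.5 kcal/mol barrier above the minimum at the reactant end of the path, in electronic energy at B3LYP-D3(BJ)/def2-SVP in the gas phase. The blind forecast of 25.0 kcal/mol for the barrier in electronic energy above the minimum at the reactant end of the path at B3LYP-D3(BJ)/def2-SVP in the gas phase turned out 7.5 kcal/mol too high.

B: Do C7-C5 and C2-C4 change together or one after the other?

A: C2-C4 and C7-C5 are about equally far along at the transition state. C7-C5 is half changed at 57% of the stretch of the path in which the bonds change, and C2-C4 is half changed at 54% of that stretch. The blind forecast that C7-C5 would change before C2-C4 along the path stays open: the calculation does not settle it. As for the form of the path, the forecast that the path would run in one stage holds: along the path the bonds change in one stage.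

B: What do C7-C5 and C2-C4 look like further along?

A: For the same two bonds, once 75% of the stretch of the path in which the bonds change lies behind, the electronic energy at B3LYP-D3(BJ)/def2-SVP in the gas phase has come to 2.4 kcal/mol above the minimum at the reactant end of the path; C7-C5 measures 1.99 Å (bond order 0.73), C2-C4 measures 1.90 Å (0.81). At 75% of that stretch the path is not yet at its end: the energy there lies 36.8 kcal/mol above the minimum at the product end of the path. The step has a reaction energy that comes to -34.4 kcal/mol between the minima at the two ends of the path, in electronic energy at B3LYP-D3(BJ)/def2-SVP in the gas phase.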